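What sits on the reacting atoms? The step as drawn is `C1[C@H](n2cc(nn2)-c2cc(ccc2)C(=O)NO)C[CH:7]N1Cc1ccccc1.[CH:4](C#N)=[CH2:6]>>C(#N)[CH:4][CH2:6][C@@H:7]1C[C@@H](n2nnc(c2)-c2cccc(C(NO)=O)c2)CN1Cc1ccccc1`. C7 is a carbon of the five-membered ring, bears one hydrogen and an unpaired electron, and is bonded to the ring nitrogen that carries the benzyl group. Its other ring neighbour is a methylene group, and the ring carbon bearing the triazole lies beyond that methylene. In the acrylonitrile, C4 bears the cyano group and C6 is the methylene end. C7-C6 must form and C6-C4 drops to a single bond; the product carries its unpaired electron on C4. The change drawn is an addition of a carbon radical to an alkene with an acceptor group.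

The forecaster reasoned that the nitrogen lone pair would make C7 a strongly nucleophilic radical. It reasoned that this radical would meet a polar match in the electron-poor alkene. The forecaster expected a small intrinsic barrier and an early transition state. Leaving a noncovalently bound arrangement should cost some binding energy, because the large substrate might hold the alkene poorly placed for attack. Stiffening soft modes should add a further small cost. The forecaster concluded that the forming bond should be long, and that the polar match would put it toward the long side of its range.

How long is C7-C6 at the transition state? Optimisation gives C7-C6 at 2.34 Å at the saddle. The guess of 2.40 Å for C7-C6 turned out 0.06 Å too long. The new single bond appears with C7-C6 of length 1.55 Å at the end of the path. What of C6-C4, which becomes a single bond? The calculation finds a C6-C4 length of 1.33 Å at the reactant end, then C6-C4 measuring 1.36 Å in the transition structure and C6-C4 measuring 1.49 Å at the product end.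

How high is the climb? Values are gas-phase free energy (low modes treated after Grimme, at 298 K and 1 atm), counted from the complex of both partners. OrbMol v2 (a neural network potential) yielded structures and energies. The climb comes out as a barrier of 6.1 kcal/mol. The blind forecast of 6.5 kcal/mol for the barrier turned out 0.4 kcal/mol too high. Where does the step finish? The answer is a reaction energy that comes to -14.1 kcal/mol from the first minimum to the last. A single arrangement and conformer of the partners was followed, and a lower one is not ruled out. The potential approximates ωB97M-V/def2-TZVPD.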